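`C[N:8]([C:1](C(F)F)=[O:3])[SiH:6](C)C`

What happens to this silicon shift when the difluoromethyl group on C1 is replaced by a 3-cyanophenyl group?

Start with the structures as drawn. The difluoromethyl member reacts as `C[N:8]([C:1](C(F)F)=[O:3])[SiH:6](C)C>>C/[N:8]=[C:1](\C(F)F)[O:3][SiH:6](C)C`, and the 3-cyanophenyl member reacts as `C[N:8]([C:1](c1cccc(C#N)c1)=[O:3])[SiH:6](C)C>>C/[N:8]=[C:1](\c1cccc(C#N)c1)[O:3][SiH:6](C)C`. In both reactants, Si6 sits on N8, and N8 is bonded to C1, the carbonyl carbon that carries O3. In both products, Si6 sits on O3. The new bond Si6-O3 forms, and Si6-N8 breaks. N8-C1 rises to a double bond, and C1-O3 drops to a single bond.

The varied group stands on C1. That atom makes and breaks no bond of its own in this step, but it is joined to both N8 and O3, the two atoms that exchange Si6. The difluoromethyl group places a carbon with two fluorine atoms on C1, and the 3-cyanophenyl group places a ring carbon there, with the cyano group on that ring. The methyl group on N8 and the two methyl groups on Si6 are shared by both members.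

That leaves three questions. How high is each barrier? Does the change on C1 reach Si6-O3 or Si6-N8 at the transition state? Where does each step end?

For the energies, what follows is electronic energy at ωB97M-V/def2-TZVP on geometries from B3LYP-D3(BJ)/def2-SVP in the gas phase wherever nothing else is named, with each barrier counted from the reactant at its lowest located minimum. In the calculation, going from the difluoromethyl member to the 3-cyanophenyl member lowers the barrier in electronic energy above the reactant at its lowest located minimum at ωB97M-V/def2-TZVP//B3LYP-D3(BJ)/def2-SVP in the gas phase by 3.0 kcal/mol, from 16.4 kcal/mol to 13.4 kcal/mol.

Now turn to the two transition states. Here the charges are IAO charges and the bond orders are of Wiberg's kind, in the IAO basis, at B3LYP-D3(BJ)/def2-SVP. Begin with the forming bond Si6-O3, then take the breaking bond Si6-N8, and then the charges on the atoms that exchange silicon. Set side by side, the two members are about the same in the Si6-O3 distance, the Si6-N8 distance, the charge on Si6, the charge on N8 and the charge on O3, all at the transition state. As for the place of the saddle point on the path, the transition state is central in both members.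

Next comes the end of the step. For the two products, the reaction energy in electronic energy between the separate, relaxed molecules of the two sides at ωB97M-V/def2-TZVP//B3LYP-D3(BJ)/def2-SVP in the gas phase for the difluoromethyl member, 2.7 kcal/mol, and that for the 3-cyanophenyl member, 1.9 kcal/mol, are about the same.

Finally, look once more at the two barriers, where the barrier in electronic energy above the reactant at its lowest located minimum at B3LYP-D3(BJ)/def2-SVP in the gas phase for the difluoromethyl member, 18.4 kcal/mol, is higher than that for the 3-cyanophenyl member, 15.0 kcal/mol.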